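What comes apart in this ring when carbon dioxide leaves, and what stands on each side of the step?

The groups at the reacting atoms can be read from the drawing: `O=[C:4]1[CH2:8][CH:7]=[C:9](c2ccoc2)[CH2:2][O:5]1>>O=[C:4]=[O:5].c1cc([C:9]([CH:7]=[CH2:8])=[CH2:2])co1`. As drawn, from left to right, this step is a retro-hetero-Diels-Alder loss of carbon dioxide from a 3,6-dihydro-2-pyranone to a diene.

The reactant holds a six-membered ring with one oxygen in it. C4 is the carbonyl carbon of this cyclic ester: it bears a doubly bonded oxygen and is joined to the ring oxygen O5 and to the methylene carbon C8. O5 is also joined to the methylene carbon C2. C8 is attached to C7, C2 is attached to C9, and C7 and C9 share the ring's carbon-carbon double bond. C7 bears one hydrogen, and C9 bears the furan ring, through a furan carbon once removed from the furan oxygen.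

The product side has two molecules. One is carbon dioxide, `O=[C:4]=[O:5]`, with C4 as its central carbon and O5 as one of its oxygens. The other is the diene `[CH2:8]=[CH:7][C:9](=[CH2:2])c1ccoc1`, whose four-carbon chain runs C8, C7, C9, C2, with methylene ends at C8 and C2.

C8-C4 breaks, and C2-O5 breaks. The drawing has no bond between a new pair of atoms. O5-C4 rises to a double bond, as do C8-C7 and C9-C2. C7-C9 drops to a single bond.

Only the level of the energy changes: the geometries are those of B3LYP-D3(BJ)/def2-SVP; electronic energies in the gas phase are used throughout; by reaction energy is meant the difference between the separate, relaxed molecules of the two sides. This step's reaction energy reads 0.7 kcal/mol at B3LYP/def2-SVP and 4.3 kcal/mol at B3LYP-D3(BJ)/def2-SVP; that is a shift of +3.6 kcal/mol. Over 492 counted steps of this class, the median shift is +4.3 kcal/mol, with eight of ten between +3.6 kcal/mol and +5.9 kcal/mol; this step, one of those counted, lies at the lower end of that span. With a further step of this class in hand, its reaction energy at B3LYP/def2-SVP plus 4.3 kcal/mol stands for the one at B3LYP-D3(BJ)/def2-SVP, with a margin of 1.6 kcal/mol, that span's farthest reach from its median; the margin is on the shift between the two levels alone, not on how accurate either level is. This step by the rule: 0.7 kcal/mol plus 4.3 kcal/mol comes to 5.0 kcal/mol, where B3LYP-D3(BJ)/def2-SVP gives 4.3 kcal/mol, a gap of 0.7 kcal/mol, inside the margin.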